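`CCC[CH2:6][S:4][S@@:9](C)=[O:1]`

Five reacting atoms, H6, C6, S4, S9 and O1, form the ring at the saddle point of `CCC[CH2:6][S:4][S@@:9](C)=[O:1]>>CCC[CH:6]=[S:4].C[S:9][OH:1]`. As drawn, from left to right, this step is a syn elimination of a thiosulfinate over five centres, giving a thiocarbonyl compound and a sulfenic acid.

Which bonds change inside that ring? In the reactant, C6 carries H6 and is joined to S4, S4 is joined to S9, and S9 carries a methyl group and O1. On the product side the former H6 sits on O1, so H6-O1 forms, while H6-C6 and S4-S9 break. C6-S4 rises to a double bond and S9-O1 drops to a single bond.

Where do the structures come from? The saddle point and the minima on both sides were optimised at B3LYP-D3(BJ)/def2-SVP. Every other level here is a single point on those geometries.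

What does each single point do to the barrier? The setting, unless another is named: electronic energy, B3LYP-D3(BJ)/def2-SVP, the gas phase, with a barrier measured from the reactant at its lowest located minimum. Taking the levels by their names, going from B3LYP-D3(BJ)/def2-SVP to B3LYP/6-31G(d)//B3LYP-D3(BJ)/def2-SVP, in electronic energy in the gas phase, raises the barrier, counted from the reactant at its lowest located minimum, by 1.3 kcal/mol. Three levels share a functional and differ in basis set, and they come next, one basis set after another. For the first of them, going from B3LYP-D3(BJ)/def2-SVP to M06-2X/6-31G(d)//B3LYP-D3(BJ)/def2-SVP, in electronic energy in the gas phase, raises the barrier, counted from the reactant at its lowest located minimum, by 4.2 kcal/mol. For the second, going from B3LYP-D3(BJ)/def2-SVP to M06-2X/6-311+G(d,p)//B3LYP-D3(BJ)/def2-SVP, in electronic energy in the gas phase, raises the barrier, counted from the reactant at its lowest located minimum, by 2.9 kcal/mol. For the third, going from B3LYP-D3(BJ)/def2-SVP to M06-2X/def2-TZVP//B3LYP-D3(BJ)/def2-SVP, in electronic energy in the gas phase, raises the barrier, counted from the reactant at its lowest located minimum, by 7.8 kcal/mol. One level remains, and for it, going from B3LYP-D3(BJ)/def2-SVP to ωB97X-D/6-311+G(d,p)//B3LYP-D3(BJ)/def2-SVP, in electronic energy in the gas phase, raises the barrier, counted from the reactant at its lowest located minimum, by 5.2 kcal/mol.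

How high does the barrier stand at each level, in that same order? The geometry's own level carries a barrier of 18.0 kcal/mol at B3LYP-D3(BJ)/def2-SVP in the gas phase, in electronic energy, above the reactant at its lowest located minimum. The next single point carries a barrier of 19.3 kcal/mol at B3LYP/6-31G(d)//B3LYP-D3(BJ)/def2-SVP in the gas phase, in electronic energy, above the reactant at its lowest located minimum. The three levels with the shared functional carry, in turn, a barrier of 22.2 kcal/mol at M06-2X/6-31G(d)//B3LYP-D3(BJ)/def2-SVP in the gas phase, in electronic energy, above the reactant at its lowest located minimum. The second of them stands at a barrier of 20.9 kcal/mol at M06-2X/6-311+G(d,p)//B3LYP-D3(BJ)/def2-SVP in the gas phase, in electronic energy, above the reactant at its lowest located minimum. The third stands at a barrier of 25.8 kcal/mol at M06-2X/def2-TZVP//B3LYP-D3(BJ)/def2-SVP in the gas phase, in electronic energy, above the reactant at its lowest located minimum. The remaining level closes the series with a barrier of 23.2 kcal/mol at ωB97X-D/6-311+G(d,p)//B3LYP-D3(BJ)/def2-SVP in the gas phase, in electronic energy, above the reactant at its lowest located minimum.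

And what separates the two sides of the step, level by level? The geometry's own level has a reaction energy of 17.3 kcal/mol at B3LYP-D3(BJ)/def2-SVP in the gas phase, in electronic energy, between the separate, relaxed molecules of the two sides. The next single point has a reaction energy of 10.8 kcal/mol at B3LYP/6-31G(d)//B3LYP-D3(BJ)/def2-SVP in the gas phase, in electronic energy, between the separate, relaxed molecules of the two sides. The three levels with the shared functional begin with a reaction energy of 14.0 kcal/mol at M06-2X/6-31G(d)//B3LYP-D3(BJ)/def2-SVP in the gas phase, in electronic energy, between the separate, relaxed molecules of the two sides. Their second member has a reaction energy of 9.9 kcal/mol at M06-2X/6-311+G(d,p)//B3LYP-D3(BJ)/def2-SVP in the gas phase, in electronic energy, between the separate, relaxed molecules of the two sides. Their third has a reaction energy of 18.9 kcal/mol at M06-2X/def2-TZVP//B3LYP-D3(BJ)/def2-SVP in the gas phase, in electronic energy, between the separate, relaxed molecules of the two sides. The remaining level has a reaction energy of 11.5 kcal/mol at ωB97X-D/6-311+G(d,p)//B3LYP-D3(BJ)/def2-SVP in the gas phase, in electronic energy, between the separate, relaxed molecules of the two sides.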